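Which bonds change in the step `C[Se@:5](=[O:9])[C:3](C)(C(C(F)F)C(F)F)[CH3:4]>>C[Se:5][OH:9].C[C:3](C(C(F)F)C(F)F)=[CH2:4]`, and how high is its barrier? As drawn, from left to right, this step is a selenoxide syn elimination. Se5 carries a methyl group, O9 through a drawn double bond, and C3. C3 is a quaternary carbon: besides Se5 it bears two methyl groups and a methine carbon that carries two difluoromethyl groups. One of those two methyl groups is C4, the carbon that holds H4. Read along the bonds, the reacting atoms form the chain H4, C4, C3, Se5, O9, with H4 at one end and O9 at the other. Two bonds break, H4-C4 and C3-Se5, and one forms, H4-O9, so H4 passes from carbon to oxygen. C4-C3 rises to a double bond, and Se5-O9 drops to a single bond. One molecule gives two. In the first product, Se5 bears the methyl group and a hydroxyl group made of O9 and the former H4. The second product is an alkene whose new double bond joins C3 to C4, with C4 now a methylene end. Counted from the reactant at its lowest located minimum: electronic energies, gas phase, geometries from B3LYP-D3(BJ)/def2-SVP throughout. 23.8 kcal/mol at M06-2X/def2-TZVP, 24.7 kcal/mol at ωB97M-V/def2-TZVP: this step's barrier moves by +0.9 kcal/mol between the two. Computed alike, 151 steps of its class show a median move of +0.7 kcal/mol; eight of ten of those steps lie between +0.4 kcal/mol and +1.1 kcal/mol: this step lies inside that span. The ωB97M-V/def2-TZVP barrier of a next step computed alike is estimated from its M06-2X/def2-TZVP barrier by adding the class's median, and 0.4 kcal/mol is the allowance: for eight of ten or more of the counted steps the allowance was enough. If nothing is added, this step's barrier at M06-2X/def2-TZVP is 0.9 kcal/mol off the one at ωB97M-V/def2-TZVP; once the median is added the distance is 0.2 kcal/mol (the sum: 24.5 kcal/mol): within the allowance. This step is one of the 151 steps counted.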